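Which bonds have to be made and broken here, atom by atom? Read them off the reaction as drawn: `c1ccc(Cc2ccc[n:7][c:3]2[N:2]=[N+:8]=[N-:1])cc1>>c1ccc(Cc2ccc[n:7]3[n:1][n:8][n:2][c:3]23)cc1`. The step drawn here, read from left to right, is an azide-tetrazole ring closure.

Let us take them in turn. N7-N1 forms, and it is the one new bond in this step. Does anything break? Go through the atoms and you will see that every bond of the left-hand structure is still there on the right. Instead, C3-N2 gains double-bond character, and N8-N1 goes down in order while staying a bond.

Now, what is the left-hand molecule? It is a single molecule with two six-membered rings, a pyridine ring and a phenyl ring, joined through one methylene group. Nothing else comes in and nothing leaves, so reactant and product are isomers. The azide group is the chain of N2, N8 and N1. N2 is the atom on C3, N8 stands in the middle with the formal plus charge, and N1 is the end atom with the formal minus charge.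

And N7? It is the nitrogen of the pyridine ring, directly bonded to C3, and it bears no substituent of its own. C3 carries the azide group and sits between N7 and the ring carbon that bears the benzyl group. That benzyl group is the one other substituent in the molecule. The three remaining positions of the pyridine ring carry hydrogen, and the phenyl ring carries nothing beyond the methylene group.

What does the right-hand molecule look like? It has three rings: the phenyl ring, the six-membered ring, and a five-membered tetrazole ring fused onto that six-membered ring, with four nitrogens and one carbon in it and no formal charges drawn. The atoms N7, N1, N8, N2 and C3 make up the tetrazole ring, and N7 and C3 are the atoms it shares with the pyridine-derived ring. The benzyl group stands on the carbon next to C3 on both sides of the reaction.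

A bond's progress is the share made of its change in Wiberg bond order from end to end of the path; the energies, electronic, in the gas phase, at B3LYP-D3(BJ)/def2-SVP, count from the minimum at the reactant end of the path. 19.1 kcal/mol up to the saddle point, -0.8 kcal/mol from end to end of the path. The saddle point has N7-N1 at 2.01 Å (bond order 0.43). The forming bond has come 35% of its way at the saddle point; the 382 steps of its class computed alike show a median of 36%, eight of ten between 23% and 39%: this step lies inside that span. These steps split at their median reaction energy, +0.9 kcal/mol: the half with the lower reaction energies has its saddle points at a median of 25%, the other half at 38%: in this class the bonds have come less far at the saddle points of the steps with the lower reaction energies; this step is of the half with the lower reaction energies. Three classes computed alike, in the order of their median reaction energies, each with that median and with the median of how far the bonds have come at its saddle points: 410 steps of the kind a 1,3-dipolar cycloaddition of a nitrile sulfide to an alkene: -33.6 kcal/mol, 27%; 68 steps of the kind a [2+2] cycloaddition of two ketenes to a cyclobutane-1,3-dione: -27.8 kcal/mol, 39%; this step's own class, 382 steps: +0.9 kcal/mol, 36%. At the more reliable ωB97M-V/def2-TZVP the median reaction energy for this step's class would be about -5 kcal/mol in place of +0.9 kcal/mol, so over half of the steps counted for it are downhill, not uphill. At ωB97M-V/def2-TZVP the median reaction energy for the 1,3-dipolar cycloaddition of a nitrile sulfide to an alkene would be about -44 kcal/mol in place of -33.6 kcal/mol.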